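I start with the drawing: `CC[C:3]#[N+:8][CH-:9]/[CH:1]=[CH:5]/C>>CC[C:3]1=[N:8][CH:9]=[CH:1][C@@H:5]1C`. C3 carries an ethyl group and sits in a triple bond to N8, the atom with the positive charge. C9 stands next to N8 and has the negative charge. C9 also holds the alkene carbons C1 and C5, and C5 carries a methyl group. The open chain runs C3, N8, C9, C1, C5, with the ethyl group and the methyl group on its two ends.

One bond forms: C3-C5. It closes a ring of five atoms. Now I check the rest of the product. C9-C1 rises to a double bond. C1-C5 drops to a single bond. The triple bond at N8 ends as a double bond, and the formal charges are gone.

As drawn, from left to right, this step is a 1,5-electrocyclisation of a C-vinyl nitrile ylide.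

That settles the structures. Now I need energies. The saddle point and the minima on both sides were optimised at B3LYP-D3(BJ)/def2-SVP. I keep those geometries. M06-2X/6-31G(d) and ωB97X-D/def2-TZVP are single points on them. I have three questions. How high is the barrier at the geometry's own level? What do the two other levels give? How far does each of them stand from the geometry's own value?

The level is B3LYP-D3(BJ)/def2-SVP in the gas phase, the energies are given in electronic energy and a barrier is counted from the reactant at its lowest located minimum, unless something else is named. I begin there: the step has a barrier that comes to 12.9 kcal/mol in electronic energy above the reactant at its lowest located minimum at B3LYP-D3(BJ)/def2-SVP in the gas phase. I move to the first single point and write down a barrier that comes to 12.3 kcal/mol in electronic energy above the reactant at its lowest located minimum at M06-2X/6-31G(d)//B3LYP-D3(BJ)/def2-SVP in the gas phase. The second single point gives a barrier that comes to 11.9 kcal/mol in electronic energy above the reactant at its lowest located minimum at ωB97X-D/def2-TZVP//B3LYP-D3(BJ)/def2-SVP in the gas phase.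

Now the far end of the step. What energy does the ring closure carry overall? I note a reaction energy of -38.6 kcal/mol in electronic energy between the reactant and the product, each at its lowest located minimum at B3LYP-D3(BJ)/def2-SVP in the gas phase. The first single point has a reaction energy of -47.6 kcal/mol in electronic energy between the reactant and the product, each at its lowest located minimum at M06-2X/6-31G(d)//B3LYP-D3(BJ)/def2-SVP in the gas phase. The second has a reaction energy of -45.8 kcal/mol in electronic energy between the reactant and the product, each at its lowest located minimum at ωB97X-D/def2-TZVP//B3LYP-D3(BJ)/def2-SVP in the gas phase.

Back to the barriers, for the third question. I keep the same order of levels. Set against B3LYP-D3(BJ)/def2-SVP, M06-2X/6-31G(d)//B3LYP-D3(BJ)/def2-SVP moves the barrier, counted from the reactant at its lowest located minimum, by 0.6 kcal/mol: the two values count as about the same; both barriers are in electronic energy in the gas phase. Set against B3LYP-D3(BJ)/def2-SVP, ωB97X-D/def2-TZVP//B3LYP-D3(BJ)/def2-SVP moves the barrier, counted from the reactant at its lowest located minimum, by 1.0 kcal/mol: the two values count as about the same; both barriers are in electronic energy in the gas phase.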